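Let us begin with what sits on the reacting atoms in `O=C[C:1]([O:6][CH2:9][CH:4]=[CH2:2])=[CH2:5]`. C1 carries the formyl group, the ether oxygen O6 and the methylene end C5. O6 is joined to the methylene carbon C9, and C9 is joined to C4, which is double-bonded to the terminal carbon C2. On the board the whole step reads `O=C[C:1]([O:6][CH2:9][CH:4]=[CH2:2])=[CH2:5]>>O=C[C:1](=[O:6])[CH2:5][CH2:2][CH:4]=[CH2:9]`.

As drawn, from left to right, this step is a Claisen-type [3,3]-sigmatropic rearrangement of an allyl vinyl or allyl aryl ether, sulfide or amine.

We can follow the arrows from the drawing. C5-C2 forms and O6-C9 breaks. C1-O6 rises to a double bond, and so does C9-C4. C5-C1 drops to a single bond, and so does C4-C2. The transition state is a chair, with the reacting atoms in a ring of six atoms.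

What should the formyl group on C1 do to the climb? The forecaster reasoned that this group would be conjugated with the enol ether double bond and steady the reactant somewhat. The forecaster argued that O6 would gain negative, carbonyl-like character at the transition state. The forecaster thought that the formyl group should stabilize this polarization and offset the lost conjugation. The barrier should then sit a little below that of the unsubstituted parent ether.

And the far end of the step? The forecaster reasoned that a carbon-oxygen double bond replacing a carbon-carbon double bond would make the step run downhill. It thought that the adjacent carbonyl groups in the product should repel each other and trim that gain.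

Now we fix our convention: the level is ωB97M-V/def2-TZVP//B3LYP-D3(BJ)/def2-SVP in the gas phase and the energies are given in electronic energy, unless something else is named; a barrier is counted from the reactant at its lowest located minimum. For the saddle point the calculation finds a barrier of 30.6 kcal/mol in electronic energy above the reactant at its lowest located minimum at ωB97M-V/def2-TZVP//B3LYP-D3(BJ)/def2-SVP in the gas phase.

The blind forecast of 27.0 kcal/mol for the barrier in electronic energy above the reactant at its lowest located minimum at ωB97M-V/def2-TZVP//B3LYP-D3(BJ)/def2-SVP in the gas phase was 3.6 kcal/mol too low.

Now we move the zero to the minimum at the reactant end of the path, and the same saddle point gives a barrier of 26.1 kcal/mol in electronic energy above the minimum at the reactant end of the path at ωB97M-V/def2-TZVP//B3LYP-D3(BJ)/def2-SVP in the gas phase.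

Next we keep the geometries and change the level: the barrier in electronic energy above the reactant at its lowest located minimum in the gas phase, always with the saddle point and the minima on both sides as optimised at B3LYP-D3(BJ)/def2-SVP, comes to 26.4 kcal/mol at B3LYP-D3(BJ)/def2-SVP, 23.8 kcal/mol at B3LYP-D3(BJ)/6-31G(d), 30.5 kcal/mol at M06-2X/6-31G(d), 28.7 kcal/mol at PBE0-D3(BJ)/def2-SVP and 30.6 kcal/mol at ωB97M-V/def2-TZVP.

Going from B3LYP-D3(BJ)/def2-SVP to B3LYP-D3(BJ)/6-31G(d)//B3LYP-D3(BJ)/def2-SVP, in electronic energy in the gas phase, lowers the barrier, counted from the reactant at its lowest located minimum, by 2.6 kcal/mol.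

Going from B3LYP-D3(BJ)/def2-SVP to M06-2X/6-31G(d)//B3LYP-D3(BJ)/def2-SVP, in electronic energy in the gas phase, raises the barrier, counted from the reactant at its lowest located minimum, by 4.1 kcal/mol.

Going from B3LYP-D3(BJ)/def2-SVP to PBE0-D3(BJ)/def2-SVP//B3LYP-D3(BJ)/def2-SVP, in electronic energy in the gas phase, raises the barrier, counted from the reactant at its lowest located minimum, by 2.3 kcal/mol.

Where does the step lead? The path closes with a reaction energy of -20.1 kcal/mol in electronic energy between the minima at the two ends of the path at ωB97M-V/def2-TZVP//B3LYP-D3(BJ)/def2-SVP in the gas phase. The same path also carries a reaction energy of -19.1 kcal/mol in electronic energy between the minima at the two ends of the path at B3LYP-D3(BJ)/def2-SVP in the gas phase. The two sides give a reaction energy of -16.0 kcal/mol in electronic energy between the separate, relaxed molecules of the two sides at ωB97M-V/def2-TZVP//B3LYP-D3(BJ)/def2-SVP in the gas phase.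

The blind forecast of -14.0 kcal/mol for the reaction energy in electronic energy between the separate, relaxed molecules of the two sides at ωB97M-V/def2-TZVP//B3LYP-D3(BJ)/def2-SVP in the gas phase was 2.0 kcal/mol too high, which counts as a hit.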